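A: On seeing `C[C:6](=[C:3]=N)[N:2]=[O:1]` next to `[H]/N=[C:3]1\[O:1][N:2]=[C:6]1C`, the forecaster thought of a ring closure within one molecule. The nitroso oxygen O1 is drawn at one end of the chain O1, N2, C6, C3, and the cumulated carbon C3 at the other. The forecaster reasoned that the middle carbon of the cumulated unit should be the place where an oxygen attacks, and that no helper would be needed.

B: What else changes in the drawing?

A: C3-O1 forms, and that is the only new bond. The product is a four-membered ring with a methyl group on C6 and an exocyclic imine on C3. Nothing breaks, but C6-C3 and N2-O1 drop from double to single bonds, and C6-N2 rises to a double bond.

B: How did the forecaster get from there to a barrier?

A: It weighed two things. The forecaster argued that a small ring with one double bond inside and another at the neighbouring carbon should become costly to bend into shape as the saddle point nears. It thought that the new carbon-oxygen bond would be a weak one. Against that, the forecaster assumed that O1 would already lie within reach of C3, so that the approach should cost nothing extra. It reasoned that the double bond given up between nitrogen and oxygen would be repaid by the one arising at C6.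

B: And the position of the saddle point?

A: The forecaster judged that the step would bring no energy to speak of or would even cost some, and that this should put the transition state in the middle of the path. With it went a guessed length for the forming bond.

B: Then to the calculation. How is the path built?

A: In the computed profile the path has a single stage, and the reacting atoms form a ring of four atoms at the saddle point, which has a single imaginary frequency of 509i cm-1.

B: How long is the forming bond there?

A: The optimised saddle point has C3-O1 measuring 2.07 Å at the transition state. On that distance: the forecast of 1.90 Å for C3-O1 came out 0.17 Å too short. For reference, the closed ring shows C3-O1 measuring 1.39 Å at the product end of the path.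

B: What do the bond orders say about the same point?

A: A word on definitions: bond orders are Wiberg bond orders in the IAO basis and charges are IAO charges, at B3LYP-D3(BJ)/def2-SVP. The new bond appears with a bond order of 0.36 for C3-O1 at the transition state. Around the ring one finds a bond order of 1.20 for C6-C3, a bond order of 1.44 for C6-N2 and a bond order of 1.41 for N2-O1.

B: And as a share of the way?

A: C3-O1 has covered 31% of the way to its product bond order. The blind forecast that the transition state would be central does not hold: this is an early transition state.

B: Do the two ends of the new bond carry charge?

A: The starting minimum has C3 with a charge of 0.26 e at the reactant end of the path and O1 with a charge of -0.30 e. The saddle point has C3 with a charge of 0.31 e at the transition state and O1 with a charge of -0.36 e.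

B: Now the energies. From where are they counted?

A: The convention is this: barriers are counted from the minimum at the reactant end of the path; unless something else is named they are given in electronic energy, in the gas phase, at ωB97M-V/def2-TZVP//B3LYP-D3(BJ)/def2-SVP. Across the whole step the calculation finds a reaction energy in electronic energy between the minima at the two ends of the path at ωB97M-V/def2-TZVP//B3LYP-D3(BJ)/def2-SVP in the gas phase that comes to -19.3 kcal/mol. At this level the guess that the step would bring no energy to speak of, or even cost some, does not hold.

B: How high is the climb, and does it depend on the functional?

A: On the geometry's own level there is a barrier of 11.4 kcal/mol in electronic energy above the minimum at the reactant end of the path at B3LYP-D3(BJ)/def2-SVP in the gas phase. A second functional yields a barrier of 15.1 kcal/mol in electronic energy above the minimum at the reactant end of the path at M06-2X/def2-TZVP//B3LYP-D3(BJ)/def2-SVP in the gas phase. The reference value is a barrier of 12.2 kcal/mol in electronic energy above the minimum at the reactant end of the path at ωB97M-V/def2-TZVP//B3LYP-D3(BJ)/def2-SVP in the gas phase.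

B: And the verdict there?

A: As for the height, the blind forecast of 26.0 kcal/mol for the barrier in electronic energy above the minimum at the reactant end of the path at ωB97M-V/def2-TZVP//B3LYP-D3(BJ)/def2-SVP in the gas phase came out 13.8 kcal/mol too high.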